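The forecaster had the drawn structures of this one step and a list of the bonds that change. It saw none of the calculated energies, distances or bond orders. The drawing it worked from is this: `c1nc2c(n1Cc1c([c:1]([O:8][CH2:4][CH:3]=[CH2:9])[cH:5][c:2](c1)OCC1CCCC1)O)ncnc2N>>[C@@H:5]1([CH2:9][CH:3]=[CH2:4])[C:2](=CC(Cn2c3c(c(N)ncn3)nc2)=C(O)[C:1]1=[O:8])OCC1CCCC1`

The step is a Claisen rearrangement of an allyl aryl ether.

Start with the reactant. O8 joins ring carbon C1 to the allyl group through C4, and C3 and C9 make up the allyl group's double bond. Ring carbon C5 carries a hydrogen and sits between C1 and C2. C2 carries the cyclopentylmethoxy group, and a hydroxyl group stands on the ring carbon beside C1. In the product, C9-C5 has formed and C4-O8 has broken. C5 now carries the allyl group and its hydrogen, and the ring has a carbonyl at C1. So O8-C1 turns into a double bond, C3-C4 rises to a double bond, and C9-C3 drops to a single bond. C1-C5 and C5-C2 are single bonds in the product.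

The forecaster reasoned that the ring would give up most of its aromatic stabilization in this step. It expected that loss to be felt at the transition state. The forecaster thought the alkoxy group on C2 would push electron density toward C5. It expected this to lower the barrier slightly. The forecaster pictured a loose, polarized transition state. It expected C4-O8 to stretch strongly and the forming C9-C5 bond to stay somewhat longer.

Now for what the calculation holds. OrbMol v2 (a neural network potential) supplied both geometries and energies. Numbers mean gas-phase electronic energy, measured from the starting minimum.

For this step the computation yields a barrier that comes to 29.8 kcal/mol. The blind forecast of 36.0 kcal/mol for the barrier turned out 6.2 kcal/mol too high. The energy balance of the step is a -1.4 kcal/mol reaction energy from one end of the path to the other. The barrier is that of a single initial conformer.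

Next, the bonds at the transition state. The bond orders are of Wiberg's kind, from GFN2-xTB. The bond that forms and the bond that breaks carry a bond order of 0.34 for C9-C5 in the transition structure and a bond order of 0.35 for C4-O8. Around ring carbon C5 the computed structure has a bond order of 1.23 for C1-C5 and a bond order of 1.20 for C5-C2. The oxygen and the allyl carbons show a bond order of 1.39 for O8-C1, a bond order of 1.46 for C3-C4 and a bond order of 1.48 for C9-C3.

Distances come last. For the carbon-oxygen bond that breaks, the optimised structures show C4-O8 measuring 1.44 Å in the path's first minimum and a C4-O8 distance of 2.04 Å at the transition state. The guess of 2.25 Å for C4-O8 came out 0.21 Å too long. The new carbon-carbon bond shows C9-C5 measuring 1.56 Å at the product end and a C9-C5 distance of 2.18 Å in the transition state. The guess of 2.35 Å for C9-C5 was 0.17 Å too long. The potential stands in for ωB97M-V with def2-TZVPD. The energy of the saddle point was lowered by three tenths of a kcal/mol, to agree with DFT on related steps.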